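A: The forecaster could see the drawn reaction and the bonds that change. It could see no computed number. The drawing: `n1(c2ccccc2nc1N)-c1[c:8]([O-:4])cc(N)cc1.C[CH2:6][Br:7]>>[c:8]1([O:4][CH2:6]C)c(-n2c(nc3ccccc32)N)ccc(N)c1.[Br-:7]`

B: What can be read off it?

A: The substrate bears a formal negative charge on O4, which is bonded to C8 of a benzene ring. The bromoethane carries Br7 on C6. Across the step O4-C6 forms and C6-Br7 breaks. What happens here is an SN2 attack on an alkyl halide by an aryloxide.

B: How did the forecaster reason toward a barrier?

A: The forecaster reasoned that the anion and the bromoethane should face a small electronic barrier. It judged the delocalized oxide a weak nucleophile.

B: Would the amino group on that ring help it?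

A: The forecaster expected little help from it, since it sits meta to the oxygen. The forecaster thought that the amino hydrogen on the neighbouring ring could reach O4 and stabilise the reactant. It reasoned that giving this up would raise the barrier somewhat.

B: And the methyl on C6?

A: The forecaster expected it to cost a little, compared with a methyl electrophile. The forecaster argued that two molecules becoming one would add a free-energy cost for lost translation and rotation.

B: What did it picture for the transition state?

A: The forecaster pictured a typical displacement transition state. It expected C6-Br7 to be stretched beyond its reactant length, and it expected O4-C6 to be a forming bond there.

B: Now the calculation. What is the barrier?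

A: Energies and coordinates are those of OrbMol v2, a neural network potential. The measure is gas-phase free energy (298 K and 1 atm, Grimme's treatment of low modes), from the separated molecules, if nothing else is said. The calculation finds an 18.4 kcal/mol barrier, and the blind forecast of 16.0 kcal/mol for the barrier came out 2.4 kcal/mol too low. The path started from one starting conformer.

B: And the two sides compared?

A: The computed balance comes to a reaction energy of 0.2 kcal/mol, between the separate, relaxed molecules of both sides.

B: Where does the charge go at the saddle point?

A: Bond orders (Wiberg) and charges were taken from GFN2-xTB. The substrate has given up charge at the saddle point, and the bromoethane has taken up charge at the transition state.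

B: What do the bonds carry there?

A: The computed structure shows a bond order of 0.33 for O4-C6 at the transition state, a bond order of 0.52 for C6-Br7 and a bond order of 1.28 for C8-O4. Its geometry has O4-C6-Br7 at 166° at the transition state.

B: Now C6-Br7, the bond that breaks.

A: The reactant has C6-Br7 at 1.97 Å in the path's first minimum, and the saddle point has C6-Br7 at 2.44 Å in the transition state. The guess of 2.36 Å for C6-Br7 was 0.08 Å too short.

B: And O4-C6, the bond that forms?

A: The product has O4-C6 measuring 1.43 Å in the path's last minimum, and the saddle point has O4-C6 measuring 2.06 Å at the saddle. The guess of 2.00 Å for O4-C6 proved 0.06 Å too short. The potential was built to copy ωB97M-V/def2-TZVPD. The uphill reaction energy belongs to the gas phase, where nothing solvates the small halide ion; in a polar solvent such an alkylation as a rule runs downhill.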